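What the forecaster could see: the structures and the bonds that change. What it could not see: any number from the calculation. The step as drawn: `n1(Cc2ccc(F)c(F)c2)nc(/[NH+:4]=[C:2](\C)c2ccc(F)cc2)c(C#N)c1.[c:9]1([nH:7]cc[cH:5]1)C.c1(OP(=O)([O-])Oc2ccccc2)ccccc1>>c1(Cn2cc(c([NH:4][C@@:2](C)([C@H:5]3C=C[NH+:7]=[C:9]3C)c3ccc(cc3)F)n2)C#N)ccc(F)c(F)c1.c1c(cccc1)OP([O-])(=O)Oc1ccccc1`. In the substrate, C2 carries a methyl group and a fluorophenyl ring and is double-bonded to the protonated N4, which bears the cyano-substituted pyrazole. Reading the drawing, C2-C5 forms, joining C2 to the ring carbon C5 of the pyrrole, next to the methyl-bearing C9. C2-N4 drops to a single bond, C5-C9 becomes single and C9-N7 rises to a double bond, so the positive charge stands on N7 in the product. The diphenyl phosphate stands unchanged on both sides. The drawing shows an addition of an indole or pyrrole to an iminium ion, with a phosphate beside both.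

The forecaster reasoned that the methyl and fluorophenyl groups on C2 should raise the barrier. It argued that the phosphate anion should bind the iminium proton strongly and temper the electrophile. It reasoned that breaking up the pyrrole's ring conjugation should cost energy. The forecaster thought that attack at the beta carbon should be less favourable than attack at the free alpha carbon. Against that, it reasoned that the cyanopyrazolyl group on N4 should make the iminium a stronger acceptor. It expected the phosphate to bridge the protons on N4 and N7 and offset part of the cost. The forecaster concluded that all this would come down to one free-energy figure for the barrier. The forecaster reasoned that the step should be endergonic and that the transition state should be rather late. It expected the activated iminium to keep C2-C5 slightly longer than a very late value.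

Now the calculation. For the energies, the scale is gas-phase free energy (1 atm, 298 K, Grimme's treatment of low modes), from the minimum on the reactant side, if nothing else is said; in that minimum the molecules form a single complex. Behind structures and energies stands the neural network potential OrbMol v2. The calculation puts the step at a reaction energy of 14.5 kcal/mol between the path's two minima, with the products still together as an ion pair. The reactants face an 18.8 kcal/mol barrier. The blind guess of 20.0 kcal/mol for the barrier came out 1.2 kcal/mol too high. One starting conformer lies behind the barrier.

Next, the bonds at the saddle point. For these notes, GFN2-xTB supplied the Wiberg bond orders. Around C2 the computed structure shows C2-C5 with a bond order of 0.44 in the transition state and C2-N4 with a bond order of 1.25. Around C9 it has C5-C9 with a bond order of 1.21 and C9-N7 with a bond order of 1.44.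

Then the distance. As a yardstick, the computation gives C2-C5 of length 1.60 Å at the product end of the path. Beside it stands C2-C5 measuring 1.99 Å at the saddle point. The guess of 2.03 Å for C2-C5 turned out 0.04 Å too long. The potential was fitted to ωB97M-V with def2-TZVPD. To match DFT on like steps, the energy of the saddle point was raised by four tenths of a kcal/mol.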